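`Brc1ccc([S@:4]([S:9][CH3:6])=[O:1])cc1>>[CH2:6]=[S:9].Brc1ccc([S:4][OH:1])cc1`

`COC(=O)c1ccc([S@@:4](=[O:1])[S:9][CH3:6])cc1>>COC(=O)c1ccc([S:4][OH:1])cc1.[S:9]=[CH2:6]`

Taken from left to right as drawn, the one reaction is a syn elimination of a thiosulfinate over five centres, giving a thiocarbonyl compound and a sulfenic acid and so is the other.

One group separates the two structures: the ring substituent para to S4, a bromine atom in the 4-bromophenyl member and a methoxycarbonyl group in the 4-(methoxycarbonyl)phenyl member. On the left-hand side of each reaction stands a single molecule, the thiosulfinate. There S4 carries the aryl ring, the oxygen O1 and the sulfur S9, and S9 carries a methyl group whose carbon is C6 and one of whose hydrogens is H6. On the right-hand side stand two molecules. One is the thiocarbonyl compound, a methylene end C6 joined to S9, with no aryl ring. The other is the sulfenic acid, in which S4 is joined to O1 and O1 carries the former H6. In both members the bond H6-O1 is new on the right-hand side, H6-C6 and S9-S4 are gone, S4-O1 drops to a single bond, and C6-S9 rises to a double bond. The changed group stands on the aryl ring on both sides of each reaction, and on the right-hand side that ring belongs to the sulfenic acid. The group sits further off from the atoms whose bonds change: it is on neither S4 nor a neighbour of S4, and the ring lies between them.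

Only the medium changes; the reaction energies stay electronic and at B3LYP-D3(BJ)/def2-SVP; two reaction energies within 1.0 kcal/mol of each other are too close to call; otherwise the more negative one is named as the lower; right-hand side less left-hand side, taken between the separate, relaxed molecules of the two sides: that is either member's reaction energy; in the solvent model no structure is relaxed again: reactants and products stand as optimised in the gas phase. Taken in the gas phase, the reaction energy is 20.7 kcal/mol in the 4-bromophenyl member's case and 19.7 kcal/mol in the 4-(methoxycarbonyl)phenyl member's; with a difference of 1.0 kcal/mol no lower member is named. The 4-bromophenyl member has a reaction energy of 18.4 kcal/mol in a conductor-like polarizable continuum model of acetonitrile, the 4-(methoxycarbonyl)phenyl member one of 17.2 kcal/mol: the 4-(methoxycarbonyl)phenyl member is lower in reaction energy by 1.2 kcal/mol. Run the 4-(methoxycarbonyl)phenyl member's reaction forwards and the 4-bromophenyl member's backwards, on paper: the energy of that exchange is the 4-(methoxycarbonyl)phenyl member's reaction energy less the 4-bromophenyl member's. The step from the gas phase to the conductor-like model of acetonitrile changes the reaction energy of the 4-bromophenyl member by -2.3 kcal/mol and that of the 4-(methoxycarbonyl)phenyl member by -2.5 kcal/mol; the difference reads -1.0 kcal/mol in the gas phase and -1.2 kcal/mol in the conductor-like model of acetonitrile and so changes by 0.2 kcal/mol. For this class the count runs over 64 pairs, which draw on 51 reactions: 0.5 kcal/mol is the median size of a difference's change, 2.3 kcal/mol that of a reaction energy's shift; in eight pairs out of ten the change is 1.2 kcal/mol or less; a lower member is named in the gas phase in 52 pairs; in the conductor-like model of acetonitrile that member stays lower in 47, gives way in none, and the call is too close in 5; this pair was itself counted. For one more pair from the class, no correction is applied: the difference in the gas phase is taken over in the conductor-like model of acetonitrile, and eight times out of ten that misses by 1.2 kcal/mol or less; in 47 of the 52 ranked pairs the lower member stays the same; single reaction energies are shifted at least twice as much, 2.3 kcal/mol against 0.5 kcal/mol in the median; whether the continuum model is right in itself, these counts do not say. In this pair the difference changes by 0.2 kcal/mol, within the rule's 1.2 kcal/mol; and a ranking is possible in the conductor-like model of acetonitrile (the 4-(methoxycarbonyl)phenyl member lower) but not in the gas phase.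

How often such an estimate holds was counted on some computed cases of the class; for further cases it may hold less often.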